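`[H]/N=[C:4](/[N:2]=[C:7]=O)[CH2:9]O`

C9-C7 has to be made and C9-C4 has to be broken in the step `[H]/N=[C:4](/[N:2]=[C:7]=O)[CH2:9]O>>N=[C:4]=[N:2][C:7](=O)[CH2:9]O`. What changes in this step is this: a carbon-carbon bond forms, a carbon-carbon bond breaks, a carbon-nitrogen single bond becomes a double bond and a carbon-nitrogen double bond becomes a single bond; the class of this step holds steps that start from one molecule, taken from two public data sets and computed anew, that share one pattern of such changes with it. Membership goes by the changing bonds and by which of them share an atom, not by what else the molecule bears; the largest member has 10 non-hydrogen atoms. The reactant is built around C4, an imine carbon. C4 carries a double bond to a nitrogen that bears one hydrogen, a single bond to N2 and a single bond to C9. C9 is a methylene carbon with a hydroxyl group. N2 belongs to an isocyanate group: it is doubly bonded to C7, and C7 is doubly bonded to oxygen. Neither the reactant nor the product bears a formal charge, and neither holds a ring as drawn. C4-N2 rises to a double bond and N2-C7 drops to a single bond. At the saddle point the reacting atoms C4, N2, C7 and C9 form a ring of four atoms. The product is a carbodiimide with an acyl group on N2: C4 now bears its two nitrogens, each by a double bond, and C7 is a carbonyl carbon bonded to N2 and to C9. The two barriers told here count from the minimum at the reactant end of the path; in this class one molecule passes through the saddle point; all at B3LYP-D3(BJ)/def2-SVP in the gas phase, the geometries and harmonic frequencies too. Zero-point energy is what a molecule's vibrations keep at absolute zero; a barrier takes in its change from starting point to saddle point. For this step the calculation gives 74.5 kcal/mol in electronic energy and 71.9 kcal/mol with zero-point energy: its correction is -2.6 kcal/mol. 139 of this class's steps give a median correction of -2.6 kcal/mol; their middle four fifths span -3.7 kcal/mol to -1.7 kcal/mol; the step told here lies inside that range. For a further step of the class: its electronic barrier less 2.6 kcal/mol, margin 1.1 kcal/mol: enough in at least four of five counted steps. 74.5 kcal/mol less 2.6 kcal/mol leaves 71.9 kcal/mol; computed: 71.9 kcal/mol; the gap, 0.0 kcal/mol, lies inside the margin.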